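The bonds to be made and broken can be read off the labelled reaction `C[Si](C)(C)C[C:8]([N-:5][N+:2]#[C:4]C)=[O:1]>>C[Si](C)(C)C[c:8]1[n:5][n:2][c:4](C)[o:1]1`. As drawn, from left to right, this step is a ring closure of an N-acyl nitrile imine to a 1,3,4-oxadiazole. One new bond appears on the product side: C4-O1, which joins the carbon of the triple bond to the carbonyl oxygen. No connection between two atoms is lost as drawn; what goes is bond multiplicity. The reactant, `C[C:4]#[N+:2][N-:5][C:8](=[O:1])C[Si](C)(C)C`, is a single open-chain molecule with two formal charges, plus on N2 and minus on N5. In it, C4 is joined to N2 by a triple bond, N5 is joined to C8 by a single bond, and C8 is joined to O1 by a double bond. The product, `C[c:4]1[n:2][n:5][c:8](C[Si](C)(C)C)[o:1]1`, is a single uncharged molecule built on a five-membered ring of O1, C8, N5, N2 and C4. Written with alternating single and double bonds, this ring shows three further changes. C8-O1 drops to a single bond, N5-C8 rises to a double bond, and C4-N2 is reduced from a triple bond to a double bond. Both formal charges are gone. At the reacting atoms, C4 carries a methyl group and C8 carries a trimethylsilylmethyl group, whose methylene carbon is the one attached to the ring. The class is one in which one molecule becomes another; everything here is at B3LYP-D3(BJ)/def2-SVP in the gas phase, the geometries and harmonic frequencies too; both reaction energies are differences between the reactant and the product, each at its lowest located minimum, product side less reactant side. This step's reaction energy: -31.9 kcal/mol in electronic energy, -30.1 kcal/mol with zero-point energy; the correction is +1.8 kcal/mol. Zero-point energy is what vibrations hold even at absolute zero; as many molecules leave as entered, and what changes is how stiff the vibrations are. Leaving the class aside and counting all 14,077 computed steps in which one molecule becomes another, none larger than 26 non-hydrogen atoms, the median correction is 0.0 kcal/mol, four in five from -0.9 kcal/mol to +1.8 kcal/mol; so a step of no known class is estimated by its electronic reaction energy unchanged, with 1.8 kcal/mol as the margin. Narrowed to this class (134 counted steps) the median correction is +1.6 kcal/mol and four in five fall between +1.5 kcal/mol and +1.9 kcal/mol; this step's own correction lies inside that range. For a further step of the class: add 1.6 kcal/mol to its electronic reaction energy to obtain the one with zero-point energy; margin 0.3 kcal/mol (how far that range reaches from its median); the margins told here describe the correction's spread, not the reaction energy's accuracy. This step by the coarser rule: -31.9 kcal/mol unchanged, against -30.1 kcal/mol from the calculation, a gap of 1.8 kcal/mol, inside that rule's margin of 1.8 kcal/mol. By the class's median, -31.9 kcal/mol plus 1.6 kcal/mol, the estimate for this step is -30.3 kcal/mol: a gap of 0.2 kcal/mol to the computed -30.1 kcal/mol, inside the class's margin of 0.3 kcal/mol; of the two the class's rule lands nearer. With the geometries unchanged, a better level, ωB97M-V/def2-TZVP, gives this step an electronic reaction energy of -40.4 kcal/mol.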